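`C[Si:5](C)(C)[CH2:7][C:2](c1ccco1)=[O:9]`

Notes to self, reading the groups off the drawing. Silicon Si5 carries three methyl groups, and its fourth bond goes to the methylene carbon C7. C7 has two hydrogens and is also bonded to the carbonyl carbon C2. C2 holds the carbonyl oxygen O9 and a furan ring, attached through the ring carbon next to the ring oxygen. The furan is a five-membered ring of four carbons and one oxygen. The step as drawn: `C[Si:5](C)(C)[CH2:7][C:2](c1ccco1)=[O:9]>>C[Si:5](C)(C)[O:9][C:2](c1ccco1)=[CH2:7]`. As drawn, from left to right, this step is a 1,3-shift of a silyl group from carbon to oxygen.

The left side is a ketone, with the furan ring on one flank of the carbonyl group and the trimethylsilylmethyl group on the other. The right side is a silyl enol ether, with the furan ring on the alkene carbon C2. On the product side Si5-O9 is the new bond, and Si5-C7 is gone. C2-O9 drops to a single bond, and C7-C2 rises to a double bond. O9 stands between Si5 and C2 in the product. C7 is a terminal methylene carbon there, and C2 is its one neighbour apart from its two hydrogens.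

The geometries come from B3LYP-D3(BJ)/def2-SVP and stay the same at both levels; the comparison is of electronic energies in the gas phase; a reaction energy is the difference between the reactant and the product, each at its lowest located minimum. This step's reaction energy reads -7.9 kcal/mol at B3LYP/def2-SVP and -6.1 kcal/mol at B3LYP-D3(BJ)/def2-SVP, a shift of +1.8 kcal/mol. In this class, with 203 steps counted, the median shift is +1.4 kcal/mol, with eight of ten between +0.2 kcal/mol and +2.8 kcal/mol; this step is among those counted and lies inside that span. For a further step of this class, its reaction energy at B3LYP/def2-SVP plus 1.4 kcal/mol stands for the one at B3LYP-D3(BJ)/def2-SVP; the margin is 1.4 kcal/mol, that span's farthest reach from its median; what the margin covers is the shift's spread among the counted steps, not the error of either level. For this step the rule yields -7.9 kcal/mol plus 1.4 kcal/mol, that is -6.5 kcal/mol, where B3LYP-D3(BJ)/def2-SVP gives -6.1 kcal/mol; 0.4 kcal/mol apart, inside the margin.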